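Let us put the step on the board: `F/[CH:8]=[CH:7]/[CH:5]=[CH2:1].Fc1cc(F)cc(C[CH:9]=[O:2])c1>>Fc1cc(F)cc(C[C@@H:9]2[C@@H:8](F)[CH:7]=[CH:5][CH2:1][O:2]2)c1`. C8-C9 is a new bond from the fluorine-bearing carbon of the chain to the carbonyl carbon, and C1-O2 is a new bond from the methylene end of the chain to the carbonyl oxygen. C9-O2 drops to a single bond, C8-C7 and C5-C1 each drop to a single bond, and C7-C5 rises to a double bond. The atoms C9, C8, C7, C5, C1 and O2 close a ring of six, with the fluorine staying on C8 and the difluorinated benzyl group staying on C9. The step drawn here, read from left to right, is a hetero-Diels-Alder reaction of a diene with a heterodienophile. The transition state here is exo, and its reacting atoms form a ring of six.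

Now we want to say how high this step is, and we have one saddle point with several correct numbers attached to it. From where do we count? What happens when we change the method and hold the geometries still? And what does a continuum around the molecules do?

For our board, unless something else is named, an energy here is an electronic energy at ωB97M-V/def2-TZVP on geometries from B3LYP-D3(BJ)/def2-SVP in the gas phase and a barrier is counted from the separated molecules. On that footing the calculation arrives at a barrier of 24.4 kcal/mol at ωB97M-V/def2-TZVP//B3LYP-D3(BJ)/def2-SVP in the gas phase, in electronic energy, above the separated molecules.

The two partners also form a complex, and that complex is the minimum at the reactant end of the path. Taking it as our zero, the same saddle point carries a barrier of 27.3 kcal/mol at ωB97M-V/def2-TZVP//B3LYP-D3(BJ)/def2-SVP in the gas phase, in electronic energy, above the complex of the two partners. Next we look at the gap between the two zeros with the method that made the geometries. Counted from the complex of the two partners the barrier in electronic energy at B3LYP-D3(BJ)/def2-SVP in the gas phase is 5.4 kcal/mol higher than counted from the separated molecules. One caution: in a basis of this size each partner borrows the other's basis functions once the two are close, which lowers the complex and the transition state by a few kcal/mol against the separated molecules (basis-set superposition).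

Now we keep every structure exactly where it stands, and change only the method that prices it. With the saddle point and the minima on both sides kept as optimised at B3LYP-D3(BJ)/def2-SVP, the barrier in electronic energy above the separated molecules in the gas phase comes to 18.0 kcal/mol at B3LYP-D3(BJ)/def2-SVP, 26.2 kcal/mol at B3LYP/6-31G(d), 19.9 kcal/mol at PBE0-D3(BJ)/def2-TZVP, 24.0 kcal/mol at ωB97X-D/6-311+G(d,p) and 24.4 kcal/mol at ωB97M-V/def2-TZVP. We walk along that list one entry at a time, holding each against the method of the geometries. Beginning at the front, set against B3LYP-D3(BJ)/def2-SVP, B3LYP/6-31G(d)//B3LYP-D3(BJ)/def2-SVP raises the barrier, counted from the separated molecules, by 8.2 kcal/mol; both barriers are in electronic energy in the gas phase. Next along, set against B3LYP-D3(BJ)/def2-SVP, PBE0-D3(BJ)/def2-TZVP//B3LYP-D3(BJ)/def2-SVP raises the barrier, counted from the separated molecules, by 1.9 kcal/mol; both barriers are in electronic energy in the gas phase. The entry after that reads across in the same way: set against B3LYP-D3(BJ)/def2-SVP, ωB97X-D/6-311+G(d,p)//B3LYP-D3(BJ)/def2-SVP raises the barrier, counted from the separated molecules, by 6.0 kcal/mol; both barriers are in electronic energy in the gas phase.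

The surroundings come at the end of our list. We stay with the method of the geometries and bring in a continuum, with two solvents and two models for each. At B3LYP-D3(BJ)/def2-SVP, in electronic energy, a conductor-like polarizable continuum model of acetonitrile in place of the gas phase raises the barrier, counted from the separated molecules, by 3.2 kcal/mol. Beside it, at B3LYP-D3(BJ)/def2-SVP, in electronic energy, the SMD (solvation model based on density) continuum model of acetonitrile in place of the gas phase raises the barrier, counted from the separated molecules, by 2.8 kcal/mol. Turning to the second solvent, at B3LYP-D3(BJ)/def2-SVP, in electronic energy, a conductor-like polarizable continuum model of toluene in place of the gas phase raises the barrier, counted from the separated molecules, by 1.7 kcal/mol. Alongside that, at B3LYP-D3(BJ)/def2-SVP, in electronic energy, the SMD (solvation model based on density) continuum model of toluene in place of the gas phase raises the barrier, counted from the separated molecules, by 1.4 kcal/mol.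

Where does the step lead, once the ring is closed? The path has a -27.3 kcal/mol reaction energy at ωB97M-V/def2-TZVP//B3LYP-D3(BJ)/def2-SVP in the gas phase, in electronic energy, between the minima at the two ends of the path. The calculation also shows a -23.5 kcal/mol reaction energy at B3LYP-D3(BJ)/def2-SVP in the gas phase, in electronic energy, between the minima at the two ends of the path.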